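What did the forecaster make of the structures on first sight? The forecaster pictured a carboxylic acid that gives up carbon dioxide through a small ring. It reasoned that the hydrogen of the acid group would have to bridge two atoms that are themselves separating. The forecaster argued that the reactant offers no prepared contact between that hydrogen and the carbon that receives it. Such a step was therefore expected to be costly.

What can be read off the drawing itself? The reactant is `O=[C:8]([OH:1])[C:7](O)(O)O`. The products are `O[CH:7](O)O` and `O=[C:8]=[O:1]`. C7-H1 forms, O1-H1 breaks and C7-C8 breaks. The four reacting atoms C7, C8, O1 and H1 make up a ring of four at the transition state. C7 bears three hydroxyl groups in the reactant and in the product alike.

What did the forecaster think these three hydroxyl groups would do? The forecaster reasoned that C7 would take on carbanion character where the bond to C8 is stretched. It thought that the three oxygen atoms would pull electron density away and steady that charge somewhat, while their lone pairs were expected to work against it. The forecaster concluded that the barrier should be lowered a little by this but should remain that of a costly step.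

What was expected of the geometry? The forecaster pictured a stretched bond between the two carbon atoms. It thought that the new bond from carbon to hydrogen would stand between a full bond and a mere contact. The forecaster judged that both changes would be equally advanced, and from that it inferred a central transition state.

What does the saddle point look like in the calculation? The calculation gives lengths of 1.49 Å for C7-H1 and 1.27 Å for O1-H1 and 2.06 Å for C7-C8 at the transition state.

How far has each bond changed there? A word on terms: by bond order is meant the Wiberg bond order in the IAO basis, by charge the IAO charge, at B3LYP-D3(BJ)/def2-SVP on the data set's geometries. The calculation gives a C7-H1 bond order of 0.26 at the transition state, an O1-H1 bond order of 0.31 and a C7-C8 bond order of 0.33. On the shares of change: C7-H1 stands at 28% of its change in bond order, and C7-C8 stands at 62% of its change in bond order. By this measure the forecast that both changes would be equally advanced does not hold: the breaking of C7-C8 is ahead. For the bond from oxygen to hydrogen, O1-H1 stands at 61% of its change in bond order. Over the ring as a whole, on average the three forming and breaking bonds stand at 50% of their change in bond order.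

How high is the barrier? On the convention: unless something else is named, an energy here is an electronic energy at B3LYP-D3/TZVP in the gas phase, and a barrier is counted from the reactant as the data set optimised it on its own. Bond orders and charges are ours, at B3LYP-D3(BJ)/def2-SVP on the geometries of the RGD1 data set; the energies are that set's own, at B3LYP-D3/TZVP; the set assigned the saddle point to this reaction with a trained classifier, and it reports no path followed from it at a DFT level. The calculation gives a 74.5 kcal/mol barrier in electronic energy at B3LYP-D3/TZVP in the gas phase (above the reactant as the data set optimised it on its own).

What separates the two sides in energy? The calculation gives a reaction energy of -10.8 kcal/mol in electronic energy at B3LYP-D3/TZVP in the gas phase (between the molecules of the two sides, each as the data set optimised it on its own). For the back reaction it gives an 85.3 kcal/mol reverse barrier in electronic energy at B3LYP-D3/TZVP in the gas phase (above the separate products, each as the data set optimised it on its own).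

How does each item of the forecast compare? On the barrier: the blind forecast of 62.0 kcal/mol for the barrier in electronic energy at B3LYP-D3/TZVP in the gas phase (above the reactant as the data set optimised it on its own) lies 12.5 kcal/mol under the calculated value. On the forming bond: the blind forecast of 1.45 Å for C7-H1 at the transition state is 0.04 Å shorter than the calculated value and counts as a hit. On the bond between the two carbon atoms: the forecast of 2.10 Å for C7-C8 is 0.04 Å longer than the calculated value and counts as a hit. On the position of the saddle point: the blind forecast that the transition state would be central holds: the saddle point is central.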